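In `[CH:1]1=[CH:7]C[C@@H:2](c2cccnc2)[CH:6]=[CH:5]1` the carbon C2 carries three things beside its hydrogen H2: the pyridyl ring, a ring methylene group, and the alkene carbon C6. From C6 a diene runs through C5 and C1 to C7, and C7 is joined to the same methylene group, which closes the six-membered carbocycle.

What has to happen to reach `[CH:5]1=[CH:1][CH2:7]C[C:2](c2cccnc2)=[CH:6]1`? H2 leaves C2 and arrives at C7, the other end of the diene. H2-C2 breaks and H2-C7 forms. The double bonds move along by one position: C2-C6 rises to a double bond, C6-C5 drops to a single bond, C5-C1 rises to a double bond, and C1-C7 drops to a single bond. In the product C2 is an alkene carbon attached directly to the pyridyl ring, and C7 has become a second methylene group.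

How high is the saddle point of this hydrogen shift, and what exactly is meant by that height? A convention comes before any number: what follows is electronic energy at ωB97M-V/def2-TZVP on geometries from B3LYP-D3(BJ)/def2-SVP in the gas phase wherever nothing else is named, with each barrier counted from the reactant at its lowest located minimum.

With that fixed, the hydrogen shift has a barrier of 41.5 kcal/mol in electronic energy above the reactant at its lowest located minimum at ωB97M-V/def2-TZVP//B3LYP-D3(BJ)/def2-SVP in the gas phase.

What do other levels give for the very same structures? The answer is a row of values: with the saddle point and the minima on both sides kept as optimised at B3LYP-D3(BJ)/def2-SVP, the barrier in electronic energy above the reactant at its lowest located minimum in the gas phase comes to 39.3 kcal/mol at B3LYP-D3(BJ)/def2-SVP, 41.1 kcal/mol at M06-2X/def2-TZVP, 37.4 kcal/mol at PBE0-D3(BJ)/def2-SVP, 37.5 kcal/mol at PBE0-D3(BJ)/def2-TZVP and 41.5 kcal/mol at ωB97M-V/def2-TZVP.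

How does each of them stand against the level that produced the geometries? For the first one, going from B3LYP-D3(BJ)/def2-SVP to M06-2X/def2-TZVP//B3LYP-D3(BJ)/def2-SVP, in electronic energy in the gas phase, raises the barrier, counted from the reactant at its lowest located minimum, by 1.8 kcal/mol.

Next comes the other functional in the geometry's own basis set: going from B3LYP-D3(BJ)/def2-SVP to PBE0-D3(BJ)/def2-SVP//B3LYP-D3(BJ)/def2-SVP, in electronic energy in the gas phase, lowers the barrier, counted from the reactant at its lowest located minimum, by 1.8 kcal/mol.

And with the triple-zeta basis set for that functional? Here going from B3LYP-D3(BJ)/def2-SVP to PBE0-D3(BJ)/def2-TZVP//B3LYP-D3(BJ)/def2-SVP, in electronic energy in the gas phase, lowers the barrier, counted from the reactant at its lowest located minimum, by 1.8 kcal/mol.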